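Take nothing on trust here; begin with the drawing: `[C:1]([CH3:3])(C)([O:2][C:8](=[O:5])N(c1ccc(cc1)S(=O)(N)=O)[C@H](c1ccccc1)[C@@H](O)C(OCC)=O)C>>CCOC([C@@H]([C@@H](c1ccccc1)N([C:8]([OH:5])=[O:2])c1ccc(S(=O)(N)=O)cc1)O)=O.[CH2:3]=[C:1](C)C`

What sits around the reacting atoms? C8 is the carbonyl carbon of a carbamate. It carries O5 as its double-bonded oxygen and O2 as its single-bonded oxygen, and its nitrogen bears a sulfonamide-substituted aryl ring and a carbon with a phenyl group. O2 is joined to C1, a carbon that holds two methyl groups and the methyl carbon C3, and H3 is one of the hydrogens on C3.

Read left to right, the step is a loss of isobutene from a tert-butyl carbamate.

Which bonds have to change? O5-H3 forms, while O2-C1 and C3-H3 break. As drawn, C8-O5 becomes a single bond, C8-O2 turns into a double bond, and C1-C3 rises to a double bond. Those are the drawn facts, and they leave the real questions open. At the saddle point, is H3 closer to C3 or to O5? How far has O2-C1 stretched? How much double-bond character do C8-O2 and C1-C3 have there?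

What are the lengths to measure against? Two of them are O2-C1 at 1.46 Å at the start of the path and C3-H3 at 1.09 Å at the reactant end. The bond that forms has O5-H3 of length 0.98 Å at the path's end.

And what does the geometry of the saddle point show? The calculation has 1.38 Å for O5-H3 and 2.18 Å for O2-C1 and 1.27 Å for C3-H3 in the transition state.

How much bonding do those distances amount to? The Wiberg bond orders are those of GFN2-xTB. Around H3 there stand an O5-H3 bond order of 0.30 in the transition state and a C3-H3 bond order of 0.53. The breaking carbon-oxygen bond has an O2-C1 bond order of 0.20.

What of the bonds that no drawn arrow of forming or breaking covers? Here the computed structure gives a C8-O5 bond order of 1.32, a C8-O2 bond order of 1.44 and a C1-C3 bond order of 1.37.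

None of this yet says what the step costs, and an energy needs its terms stated. Both energies and geometries were taken from the neural network potential OrbMol v2. The potential approximates ωB97M-V in def2-TZVPD. The electronic energies were corrected by a small network trained on related steps at the potential's target DFT level. Barriers count from the minimum at the start of the path, in gas-phase electronic energy.

How high is the step, then? It has a 41.6 kcal/mol barrier. The path was followed from a single initial conformer.

And where does it finish? The step comes out with a reaction energy of 13.2 kcal/mol from start to end of the path, with the products still together as one complex. Zero-point energy is left out of the electronic energies, while a hydrogen moves in this step.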